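The groups at the reacting atoms can be read from the reaction as drawn, `C/[CH:9]=[N:4]/N.N/[CH:2]=[N:6]\O>>C[CH:9]1[N:6](O)[CH:2](N)[N:4]1N`: C9 carries a methyl group and a hydrogen, N4 an amino group, C2 an amino group and a hydrogen, and N6 a hydroxyl group. Its class: steps of two public data sets, computed anew, in which bonds between the same elements form, break and change their order in the same pattern. The molecule with C9 and N4 is the hydrazone of acetaldehyde: C9 is doubly bonded to N4, and N4 is singly bonded to the nitrogen of its amino group. The methyl and amino groups stand on opposite sides of that double bond. The molecule with C2 and N6 is formamidoxime: C2 is doubly bonded to N6, and N6 is singly bonded to the oxygen of its hydroxyl group. Here the amino and hydroxyl groups stand on the same side of the double bond. Two bonds form between the molecules. C9-N6 joins the methyl-bearing carbon of the hydrazone to the hydroxyl-bearing nitrogen of the oxime, and N4-C2 joins the amino-bearing nitrogen of the hydrazone to the amino-bearing carbon of the oxime. Each new bond therefore links a carbon to a nitrogen, and neither a carbon-carbon nor a nitrogen-nitrogen bond arises between the partners. C9-N4 drops to a single bond, and C2-N6 drops to a single bond. No atom is lost, and the two molecules add into one. New in the product is a four-membered ring of alternating carbon and nitrogen atoms, running C9, N6, C2, N4. Each ring carbon now bears four single bonds, and each ring nitrogen bears three, the third to its hydroxyl or amino group. Counted from the separated molecules: electronic energies, gas phase, geometries from B3LYP-D3(BJ)/def2-SVP throughout. Between M06-2X/def2-TZVP and ωB97M-V/def2-TZVP this step's barrier moves by -1.2 kcal/mol: from 52.8 kcal/mol to 51.6 kcal/mol. For that change the class's median is -1.2 kcal/mol over 31 steps computed alike; eight of ten lie between -1.6 kcal/mol and -0.9 kcal/mol; this step lies inside that span. Add the class's median to a barrier at M06-2X/def2-TZVP: in eight of ten or more of these steps the sum lay within 0.4 kcal/mol of the barrier at ωB97M-V/def2-TZVP; on a next step of the class allow for as much. For this step the sum is 51.6 kcal/mol and the barrier at ωB97M-V/def2-TZVP 51.6 kcal/mol: 0.0 kcal/mol apart, within the allowance; without the median added the miss is 1.2 kcal/mol; this step is one of the 31 steps counted.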